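`O=[N+]([O-])c1cccc([C@H:3]2[CH:8]=[CH:7][CH2:6][S@@:5](=O)[O:2]2)c1>>O=[N+]([O-])c1cccc(/[CH:3]=[CH:8]/[CH:7]=[CH2:6])c1.O=[S:5]=[O:2]`

`N#CC[C@@H:3]1[CH:8]=[CH:7][CH2:6][S@:5](=O)[O:2]1>>N#CC/[CH:3]=[CH:8]/[CH:7]=[CH2:6].O=[S:5]=[O:2]`

The two reactions shown share their class: either one, taken from left to right as drawn, is a retro-hetero-Diels-Alder loss of sulfur dioxide from a sultine to a diene.

Both the 3-nitrophenyl member and the cyanomethyl member have one molecule on the left-hand side: a six-membered ring of the atoms O2, C3, C8, C7, C6 and S5, with a further oxygen double-bonded to S5. On the right-hand side of each stand two molecules: an open-chain diene with the carbon sequence C3, C8, C7, C6, in which C6 is a methylene end, and sulfur dioxide, which holds S5 and O2. Two bonds break, C6-S5 and C3-O2, and the ring is gone. C6-C7 rises to a double bond. C8-C3 rises to a double bond. O2-S5 rises to a double bond. C7-C8 drops to a single bond. The one group that is changed stands on C3, an atom whose bonds change: a 3-nitrophenyl group in the 3-nitrophenyl member, a cyanomethyl group in the cyanomethyl member. On the left-hand side C3 is the ring carbon bonded to O2 and C8, and the group sits directly on it. On the right-hand side the group sits on C3 at the end of the diene opposite C6. In the 3-nitrophenyl member, one carbon of a benzene ring is bonded to C3, and the nitro group stands at the meta position of that ring. In the cyanomethyl member, a methylene carbon is bonded to C3, and the cyano group stands on that methylene carbon.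

Neither the kind of energy nor the medium changes: each number is an electronic reaction energy in the gas phase; a difference of 1.0 kcal/mol or less is too close to call; above that, the lower reaction energy is the more negative or less positive one; both reaction energies are defined alike: the difference between the separate, relaxed molecules of the two sides, with the left-hand side subtracted; the structures of reactants and products were optimised once, at B3LYP-D3(BJ)/def2-SVP, and both levels use them. At B3LYP/def2-SVP the 3-nitrophenyl member shows a reaction energy of 2.0 kcal/mol, the cyanomethyl member one of 8.2 kcal/mol; the difference comes to 6.2 kcal/mol, and the lower value belongs to the 3-nitrophenyl member. Taken at B3LYP-D3(BJ)/def2-SVP, the reaction energy is 10.4 kcal/mol in the 3-nitrophenyl member's case and 15.9 kcal/mol in the cyanomethyl member's: the 3-nitrophenyl member is lower in reaction energy by 5.5 kcal/mol. On paper, the cyanomethyl member's reaction forwards and the 3-nitrophenyl member's backwards add up to an exchange, whose energy is the cyanomethyl member's reaction energy less the 3-nitrophenyl member's. As the level changes, the 3-nitrophenyl member's reaction energy shifts by +8.4 kcal/mol, the cyanomethyl member's by +7.7 kcal/mol: the difference goes from +6.2 kcal/mol to +5.5 kcal/mol, a change of 0.7 kcal/mol. For this class the count runs over 306 pairs, which draw on 266 reactions: one reaction energy shifts by 7.6 kcal/mol and a pair's difference by 0.2 kcal/mol (median sizes); in eight pairs out of ten the difference changes by 0.7 kcal/mol at most; of 151 pairs with a lower member at B3LYP/def2-SVP, that member is still the lower at B3LYP-D3(BJ)/def2-SVP in 142, the other one in none, and the call is too close in 9; this pair was itself counted for the class. If a pair is a new one of this class, the difference at B3LYP/def2-SVP is kept as the estimate at B3LYP-D3(BJ)/def2-SVP, with 0.7 kcal/mol either way covering eight cases out of ten; the ranking is kept in 142 of 151 ranked pairs; one reaction energy alone shifts by 7.6 kcal/mol in the median, at least double the 0.2 kcal/mol of a difference; what is measured is the change of level, not the error of either level. In this pair the difference changes by 0.7 kcal/mol, within the rule's 0.7 kcal/mol; the 3-nitrophenyl member stays the lower member, at B3LYP/def2-SVP and at B3LYP-D3(BJ)/def2-SVP.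

How often such an estimate holds was counted on some computed cases of the class; for further cases it may hold less often.

Oxidised sulfur needs a larger basis than def2-SVP. On the same geometries the more reliable ωB97M-V/def2-TZVP gives reaction energies of +5.5 kcal/mol for the 3-nitrophenyl member and +9.5 kcal/mol for the cyanomethyl member.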